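Study note on one step, for later: `C[C@H:7]1[CH:8]=[C:4](c2ncco2)[CH2:3][N:2]=[N:9]1>>C/[CH:7]=[CH:8]/[C:4](c1ncco1)=[CH2:3].[N:2]#[N:9]`.

C7-N9 and C3-N2 have to break, and nothing has to be made between atoms that start apart: two bonds break, no bond forms. The other four entries on the list of changes are shifts in bond order among atoms already joined, so the job is to see where they sit.

Walk around the reactant ring as drawn: N2, N9, C7, C8, C4, C3, then back to N2, six atoms in all. It holds two double bonds, one between the two nitrogens and one between C8 and C4. C3 is a methylene carbon. C7 carries the methyl group and one hydrogen, and it is the one stereocentre of the reactant. C4 carries the oxazole ring, attached through the ring carbon that stands between the ring nitrogen and the ring oxygen.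

Now take the two nitrogens out of the ring. They leave as one molecule, `[N:2]#[N:9]`, and N2-N9 rises to a triple bond. The four carbons left behind form an open chain: C7-C8 rises to a double bond, C4-C3 rises to a double bond, and C8-C4 drops to a single bond. That gives the diene `[CH2:3]=[C:4](/[CH:8]=[CH:7]/C)c1ncco1`, with a methylene end at C3 and the methyl group at the other end, on C7. Across C7-C8, the methyl group and C4 are drawn trans. C7 is now a double-bond carbon, and the stereocentre of the reactant is gone. Each carbon of the chain keeps its hydrogens: two on C3, one each on C7 and C8. The oxazole ring and the methyl group carry through as drawn, with none of their bonds on the list.

How high is the saddle point on the way to these two products?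

Each number in a solvent rests on single points at the gas-phase geometries, in electronic energy at B3LYP-D3(BJ)/def2-SVP, and is set against the gas phase; the barrier is counted from the minimum at the reactant end of the path; up to 0.5 kcal/mol counts as about the same. The calculation finds a barrier of 8.3 kcal/mol in the gas phase for this step. With the conductor-like model, acetonitrile raises the barrier by 1.7 kcal/mol; toluene raises it by 1.0 kcal/mol. With SMD, acetonitrile raises the barrier by 2.3 kcal/mol; toluene raises it by 1.3 kcal/mol. For acetonitrile SMD leaves the barrier 0.6 kcal/mol above the conductor-like model's, the larger of the two gaps between the models. By charge is meant the IAO charge. The labelled atoms are, as drawn, the four ring carbons C3, C4, C7 and C8 and the two ring nitrogens N2 and N9, and the bonds that change at them are C7-N9, C3-N2, C7-C8, C4-C3, N2-N9 and C8-C4. Signs aside, the labelled atoms bear about as much charge at the transition state as at the reactant end of the path. Of every 100 steps computed alike whose labelled atoms bear about as much charge, signs aside, at the transition state, acetonitrile in the conductor-like model lowers the barrier in 48, leaves it about the same in 35 and raises it in 17: this step is one of the 17 with the higher barrier; in SMD acetonitrile raises this step's barrier.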